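Look at the drawing: `Fc1ccc(/[N:1]=[CH:4]\[C@@H]2[C@]3(C)[C@H](C(C)(C)CCC3)C(=O)C=C2C)cc1.C/[CH:6]=[CH:2]/[N:5]1CCC[C@H]1[C:10](=O)[OH:9]>>[C@@H]12C(CCC[C@@]2([C@H](C(C)=CC1=O)[C@H:4]([C@H:6](/[CH:2]=[N+:5]1/CCC[C@H]1[C:10]([O-:9])=O)C)[NH:1]c1ccc(F)cc1)C)(C)C`. What sits on the reacting atoms? C4 carries one hydrogen, is double-bonded to N1 and is joined to a ring carbon of the bicyclic framework. That ring carbon stands between a ring double bond and a ring carbon bearing a methyl group. N1 carries the fluorophenyl ring. On the other partner, C6 bears a methyl group and is double-bonded to C2, and C2 is joined to the ring nitrogen N5. The ring carbon next to N5 carries the carboxylic acid, with C10 bonded to O9 and O9 bonded to H9.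

The step is an addition of a proline enamine to an imine.

Which bonds must change? You can read that off both sides: C4-C6 and N1-H9 form, and H9-O9 breaks. C4-N1 and C2-C6 each drop to a single bond, and N5-C2 rises to a double bond. In the product, N5 carries a positive charge and O9 a negative one.

What would a forecaster expect from these structures? The forecaster reasoned that the acid would bind N1 strongly. The forecaster thought that this attraction would offset much of the intrinsic barrier. The forecaster judged that the substituted ring carbon beside C4 would keep the forming carbon-carbon bond a little long. The forecaster argued that charge separation would be costly, so the proton should move substantially as that bond forms. H9 should be shared but closer to N1 than to O9.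

Now the transition state: how long are these bonds? The optimised structure shows a C4-C6 length of 2.13 Å and N1-H9 at 1.04 Å and H9-O9 at 1.72 Å in the transition structure. Set those beside an H9-O9 separation of 0.99 Å at the path's start, C4-C6 at 1.58 Å at the product end of the path and N1-H9 at 1.02 Å at the path's end.

The blind guess of 2.10 Å for C4-C6 in the transition structure was 0.03 Å too short. On the nitrogen side, the guess of 1.20 Å for N1-H9 proved 0.16 Å too long.

What about bond orders? GFN2-xTB gave the Wiberg bond orders. The saddle point shows C4-C6 with a bond order of 0.44 at the transition state and N1-H9 with a bond order of 0.83, beside H9-O9 with a bond order of 0.07. The two bonds drawn double in the reactants stand at C4-N1 with a bond order of 1.35 and C2-C6 with a bond order of 1.31. Around the ring nitrogen and the acid group you find N5-C2 with a bond order of 1.47 and O9-C10 with a bond order of 1.46.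

How high does the barrier lie, then? Barriers count from the separate molecules, in gas-phase electronic energy, if nothing else is said. The source of both geometries and energies is the neural network potential OrbMol v2. For this step you get a barrier that comes to 11.0 kcal/mol. The blind forecast of 6.0 kcal/mol for the barrier turned out 5.0 kcal/mol too low. The path was traced from a single initial conformer.

And where does the step finish? The two sides are separated by a -3.4 kcal/mol reaction energy between the isolated, relaxed molecules of both sides. The potential mimics ωB97M-V/def2-TZVPD. A correction fitted to DFT on steps of this kind lowered the energy of the saddle point by three tenths of a kcal/mol.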